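At the reactant end of the path, before any bond has started to change, there is one molecule, the beta-lactone `O=[C:1]1[CH2:7][C@:9](C2CCCC2)(C(F)(F)F)[O:3]1`. The step as drawn is `O=[C:1]1[CH2:7][C@:9](C2CCCC2)(C(F)(F)F)[O:3]1>>O=[C:1]=[O:3].FC(F)(F)[C:9](C1CCCC1)=[CH2:7]`. The step drawn here, read from left to right, is a loss of carbon dioxide from a beta-lactone ([2+2] cycloreversion to an alkene).

The ring of the lactone has four members: the carbonyl carbon C1, the methylene carbon C7, the carbon C9, which carries no hydrogen, and the ring oxygen O3, which closes back onto C1. Outside the ring, C1 carries a doubly bonded oxygen; that atom has no label, and its double bond stands on both sides of the drawn reaction. C7 carries two hydrogens and nothing else outside the ring. O3 carries nothing beyond its two ring neighbours. All the substitution sits on C9, which bears a cyclopentyl group and a trifluoromethyl group and, with these and its two ring neighbours, is a stereocentre as drawn. The five-membered ring of the cyclopentyl group is saturated, and none of its bonds appears among those that change.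

Every bond of the four-membered ring changes in this step. C7-C1 breaks, which parts the methylene carbon from the carbonyl carbon. C9-O3 breaks, which parts the ring oxygen from the substituted carbon. The two remaining ring bonds stay in place and change their order. C7-C9 rises to a double bond. O3-C1 rises to a double bond. One molecule thus gives two. C1, O3 and the unlabelled oxygen make up carbon dioxide, `O=C=O`, a carbon with two doubly bonded oxygens. C7 and C9 make up the alkene `FC(F)(F)[C:9](C1CCCC1)=[CH2:7]`. In that alkene, C7 is a methylene end with its two hydrogens, and C9 keeps the cyclopentyl group and the trifluoromethyl group, with three neighbours in place of four. C9 is therefore no stereocentre in the product.

At B3LYP-D3(BJ)/def2-SVP in the gas phase: electronic energies, counted from the minimum at the reactant end of the path; a bond's progress is the share made of its change in Wiberg bond order between the path's two ends. The barrier comes to 39.0 kcal/mol, the reaction energy to -12.3 kcal/mol. The saddle point has C7-C1 at 1.81 Å (bond order 0.54) and C9-O3 at 2.14 Å (bond order 0.19). There the two breaking bonds have come 61% of their way on the mean; in its class, 142 steps computed alike, the median is 59% and eight of ten lie between 57% and 60%: this step lies at the upper edge of that span, within a point of its end. Halved at the median of their reaction energies, -14.7 kcal/mol, these steps show a median of 59% at the saddle points of the more downhill half and of 59% in the other half: within a point of each other: in this class the two halves do not part; this step is of the less downhill half. Three classes, computed alike and ordered by their median reaction energies, each with that median and, behind it, the median of how far the bonds have come at its saddle points: an intramolecular Diels-Alder reaction, 166 steps: -36.3 kcal/mol, 35%; this step's class, 142 steps: -14.7 kcal/mol, 59%; a 1,3-dipolar cycloaddition of nitrous oxide to an alkene, 71 steps: +0.9 kcal/mol, 42%. In 0 of every 100 steps of this step's class the bond that stands in C7-C1's place is further along at the saddle point than the one in C9-O3's, in 98 the other way round; in 2 the two are level or no call can be made; in this step C9-O3 is the further along. In this step's class the bonds have come within 2 points of the class's median in eight of ten or more of the steps: so much to allow for on a next step of the class. At the more reliable ωB97M-V/def2-TZVP the median reaction energy for the 1,3-dipolar cycloaddition of nitrous oxide to an alkene would be about -5 kcal/mol in place of +0.9 kcal/mol, so over half of the steps counted for it are downhill, not uphill.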